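Let's begin at the reactant end of the path, where every bond is still as drawn on the left. Here is the step: `N#C[C:2]#[C:5]C#N.C1CO[BH:9]O1>>N#C/[C:2](=[CH:5]\C#N)[B:9]1OCCO1`. The step drawn here, read from left to right, is a hydroboration of an alkyne by a free monomeric borane, boron and hydrogen adding to one side over four centres.

Take the left-hand side one molecule at a time. In `N#C[C:2]#[C:5]C#N` you have a chain of four carbons with a nitrogen at each end. The two inner carbons, C2 and C5, share a triple bond, and each of them carries a cyano group. The two ends of that molecule are alike as drawn. The other partner, `[BH:9]1OCCO1`, is a five-membered ring of one boron, two oxygens and two carbons. Its boron, B9, is bonded to the two ring oxygens and to one hydrogen, H9.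

Now turn to the right-hand side and count neighbours. B9 still has its two oxygens, and its third neighbour is now C2. The former H9 is now bonded to C5. Each of the two carbons keeps its cyano group. So two bonds form, C2-B9 and C5-H9, and one breaks, B9-H9. C2-C5 is triple on the left and double on the right. The five-membered ring stands on both sides of the arrow. You now have the atoms to watch, and some questions to carry along the path.

Two conventions for what comes. The level is B3LYP-D3(BJ)/def2-SVP in the gas phase, the energies are given in electronic energy and a barrier is counted from the complex of the two partners, unless something else is named. The bond orders are of Wiberg's kind, in the IAO basis.

Start with three contacts: C2 to B9, C5 to H9, and B9-H9 itself. At 1% of the stretch of the path in which the bonds change, the electronic energy at B3LYP-D3(BJ)/def2-SVP in the gas phase is 24.8 kcal/mol above the complex of the two partners, with C2-B9 at 2.43 Å (bond order 0.09), C5-H9 at 2.16 Å (0.01), B9-H9 at 1.20 Å (0.90).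

Where on the path does the transition state lie? The transition state is reached at 31% of the stretch of the path in which the bonds change. And how high is it? The calculation finds a 45.7 kcal/mol barrier in electronic energy above the complex of the two partners at B3LYP-D3(BJ)/def2-SVP in the gas phase. Beside it stands a 45.7 kcal/mol barrier in electronic energy above the complex of the two partners at ωB97M-V/def2-TZVP//B3LYP-D3(BJ)/def2-SVP in the gas phase.

How far have the three bonds come at that point, taken on average? At the transition state the three forming and breaking bonds stand, on average, at 35% of their change in bond order; under 40% counts as early and over 60% as late, so it is early; the per cent of the stretch measures something else, the place on the way. Which has come further there, B9-H9 or C5-H9? B9-H9 is further along than C5-H9 at the transition state. And where does each bond reach the midpoint of its change? C2-B9 reaches half of its change at 37% of the stretch of the path in which the bonds change, C5-H9 reaches half of its change at 40% of that stretch, and B9-H9 reaches half of its change at 35% of that stretch. Do the two new bonds, C2-B9 and C5-H9, change together or one after the other? Along the path C2-B9 and C5-H9 change together. The path runs in one stage.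

Now look once more at C2-B9, C5-H9 and B9-H9, this time on the other side of the transition state. At 97% of the stretch of the path in which the bonds change, the electronic energy at B3LYP-D3(BJ)/def2-SVP in the gas phase is 8.5 kcal/mol below the complex of the two partners, with C2-B9 at 1.54 Å (bond order 0.86), C5-H9 at 1.10 Å (0.87), B9-H9 at 2.05 Å (0.03). From the point at 97% of that stretch the energy has 40.2 kcal/mol yet to fall to the minimum at the product end of the path. The step has a -48.7 kcal/mol reaction energy in electronic energy between the minima at the two ends of the path at B3LYP-D3(BJ)/def2-SVP in the gas phase.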